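`O=C1CC[N+:5](=[CH2:8])[N-:9]1.COC(=O)[CH:7]=[CH2:6]>>COC(=O)[C@@H:7]1[CH2:8][N:5]2CCC(=O)[N:9]2[CH2:6]1`

`O=C1CC[N+:5](=[CH2:8])[N-:9]1.C[CH:7]=[CH2:6]>>C[C@@H:7]1[CH2:8][N:5]2CCC(=O)[N:9]2[CH2:6]1`

One class holds both reactions shown: taken from left to right as drawn, either one is a 1,3-dipolar cycloaddition of an azomethine imine to an alkene.

What stays the same in the methoxycarbonyl member and the methyl member: the azomethine imine on the left-hand side, a five-membered ring of N5, N9, a carbonyl carbon and two methylene carbons. N5 carries the formal plus charge and a double bond to the exocyclic methylene C8. N9 carries the formal minus charge and sits between N5 and the carbonyl carbon. The other molecule on that side is an alkene with its double bond between C7 and C6, and C6 is a terminal methylene. The right-hand side is one bicyclic molecule in each member: a new five-membered ring of N5, C8, C7, C6 and N9 shares both nitrogens with the original ring. Two bonds form, C8-C7 and N9-C6. C8-N5 drops to a single bond, C7-C6 drops to a single bond, and both formal charges are gone. The one changed group sits on C7: a methoxycarbonyl group in the methoxycarbonyl member, a methyl group in the methyl member. So on the left-hand side it stands directly on an alkene carbon, an atom whose bonds change. On the right-hand side it stands on that same atom, now a ring carbon bonded to C8 and C6 and drawn with a defined configuration.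

One definition serves both members: right-hand side less left-hand side, taken between the separate, relaxed molecules of the two sides; the structures of reactants and products were optimised once, in the gas phase, and both media use them; a difference of 1.0 kcal/mol or less is too close to call; above that, the lower reaction energy is the more negative or less positive one; only the medium changes; the reaction energies stay electronic and at B3LYP-D3(BJ)/def2-SVP.

In the gas phase, -42.6 kcal/mol is computed as the reaction energy of the methoxycarbonyl member, -42.2 kcal/mol as that of the methyl member; the two differ by 0.4 kcal/mol: too close to call.

In a conductor-like polarizable continuum model of acetonitrile the reaction energy of the methoxycarbonyl member is -34.8 kcal/mol and that of the methyl member -35.9 kcal/mol; the difference comes to 1.1 kcal/mol, and the lower value belongs to the methyl member.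

The methyl member's reaction energy less the methoxycarbonyl member's equals the energy of an exchange on paper, in which the methyl member's reaction runs forwards and the methoxycarbonyl member's backwards.

From the gas phase to the conductor-like model of acetonitrile, +7.8 kcal/mol is the shift of the methoxycarbonyl member's reaction energy and +6.3 kcal/mol that of the methyl member's; the difference between the two changes by 1.5 kcal/mol, from +0.4 kcal/mol to -1.1 kcal/mol.

For 288 counted pairs from 303 reactions of the class, 0.8 kcal/mol is the median size of a difference's change, 5.5 kcal/mol that of a reaction energy's shift; in eight pairs out of ten the change is 1.6 kcal/mol or less; a lower member is named in the gas phase in 200 pairs; in the conductor-like model of acetonitrile that member stays lower in 165, gives way in 3, and the call is too close in 32; the pairs counted for the class include this pair.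

For a pair of the class that was not counted, take the difference in the conductor-like model of acetonitrile to be its value in the gas phase: within 1.6 kcal/mol of that value eight times out of ten; the lower member stays the lower in 165 of 200 pairs that can be ranked; one reaction energy alone shifts by 5.5 kcal/mol in the median, at least double the 0.8 kcal/mol of a difference; what is measured is the change of medium, not the error of the continuum model.

In this pair the difference changes by 1.5 kcal/mol, within the rule's 1.6 kcal/mol; in the gas phase no lower member can be named, while in the conductor-like model of acetonitrile the methyl member lies lower.

How often such an estimate holds was counted on some computed cases of the class; for further cases it may hold less often.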